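What does a nitro group on the end carbon of the diene do to the step that closes this ring?

The nitro member is drawn as `O=[N+]([O-])/[CH:8]=[CH:3]/[CH:9]=[CH2:6].c1cc(C[CH:2]=[O:4])ccn1>>O=[N+]([O-])[C@@H:8]1[CH:3]=[CH:9][CH2:6][C@H:2](Cc2ccncc2)[O:4]1`, and the hydrogen member as `[CH2:6]=[CH:9][CH:3]=[CH2:8].c1cc(C[CH:2]=[O:4])ccn1>>c1cc(C[C@@H:2]2[CH2:6][CH:9]=[CH:3][CH2:8][O:4]2)ccn1`. The aldehyde `[O:4]=[CH:2]Cc1ccncc1` is the same in both, and so is the plan of the step. Two bonds form, C6-C2 and C8-O4, and the product holds a ring of six atoms. Around them the drawing rearranges the diene: C9-C3 rises to a double bond, while C6-C9 and C3-C8 drop to single bonds. In the aldehyde, C2-O4 drops to a single bond.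

The one change is the group on C8, a nitro group in one member and hydrogen in the other. The change sits on a reacting atom: C8 is one end of the new bond C8-O4. Three questions are open. What happens to the barrier? How do the two new bonds stand at the transition state? What charge does C8 carry there?

The barrier comes first. The level is ωB97M-V/def2-TZVP//B3LYP-D3(BJ)/def2-SVP in the gas phase, the energies are given in electronic energy and a barrier is counted from the separated molecules, unless something else is named. In the calculation, going from the hydrogen member to the nitro member raises the barrier in electronic energy above the separated molecules at ωB97M-V/def2-TZVP//B3LYP-D3(BJ)/def2-SVP in the gas phase by 1.7 kcal/mol, from 23.7 kcal/mol to 25.4 kcal/mol.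

Now the transition states. In both members the reacting atoms form a ring of six atoms, and the shape is endo. The charges are IAO charges and the bond orders are of Wiberg's kind, in the IAO basis, at B3LYP-D3(BJ)/def2-SVP. The bond at the changed carbon is C8-O4, and its partner is C6-C2. How do these two stand against each other in the nitro member? The calculation finds that at the transition state of the nitro member, C6-C2 is further along than C8-O4.

How evenly do the bonds change in each member? Here the synchronicity at the transition state of the hydrogen member, 0.83, is larger than that at the transition state of the nitro member, 0.77.

What charge sits on the carbon that carries the change? At this atom, the charge on C8 at the transition state of the hydrogen member, -0.13 e, is more negative than that at the transition state of the nitro member, 0.03 e.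

And the remaining reacting atoms, C6, C2 and O4, along with the progress of the forming bonds? For these, the two members are about the same in the mean share of their change in bond order that the two forming bonds have made, the charge on C6, the charge on C2 and the charge on O4, all at the transition state.

Where along the path do the two saddle points stand? In the calculation, the transition state is central in both members.

Where does the step end? Each member arrives at its own ring, and for these two rings the reaction energy in electronic energy between the separate, relaxed molecules of the two sides at ωB97M-V/def2-TZVP//B3LYP-D3(BJ)/def2-SVP in the gas phase for the nitro member, -30.4 kcal/mol, is lower than that for the hydrogen member, -29.3 kcal/mol.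

And the two barriers at the other level of the calculation? There, the barrier in electronic energy above the separated molecules at B3LYP-D3(BJ)/def2-SVP in the gas phase for the hydrogen member, 17.4 kcal/mol, is lower than that for the nitro member, 19.0 kcal/mol.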